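I read the drawing before anything else: `C[C:11]1=[CH:10][C@H:8]2[C:1](=O)[O:3][C@@H:5]1[CH:4]=[C:9]2c1ccccc1>>O=[C:1]=[O:3].C[c:11]1[cH:5][cH:4][c:9](-c2ccccc2)[cH:8][cH:10]1`. C8 is a bridgehead carbon and carries the carbonyl carbon C1. C5 is the other bridgehead and carries the ring oxygen O3. O3 is joined to C1, so an ester bridge of two atoms spans C8 and C5. Two more bridges span the same pair. C10 and C11 form one, with a double bond between them. C4 and C9 form the other, again with a double bond. C11 stands next to C5 and bears the methyl group. C9 stands next to C8 and bears the phenyl group. So each bridgehead has a substituted alkene carbon beside it. Two bonds break: C8-C1 and C5-O3. C1 leaves with O3 and its carbonyl oxygen as carbon dioxide. The six carbons C4, C5, C8, C9, C10 and C11 remain as a ring. The methyl group and the phenyl group stand para to each other on that ring. The step drawn here, read from left to right, is a retro-Diels-Alder loss of carbon dioxide from the bicyclic adduct of a 2-pyrone and an alkyne.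

Before any number, I set out what one would expect from the structures. The forecaster reasoned that the benzene ring coming into being should lower the barrier. It thought that the phenyl and methyl groups should help that ring from their places away from the breaking bonds. The forecaster argued that C5-O3 should stretch ahead of C8-C1 because a polar carbon-oxygen bond of an ester should be weaker than a carbon-carbon bond. The forecaster expected one transition state and no intermediate. The forecaster reasoned that a strongly exothermic step should have no very late transition state. It thought that both bonds would have to stretch before the ring could bring its gain. The forecaster concluded that the transition state would be central.

Now the path itself. For the energies, energies are given in electronic energy at B3LYP-D3(BJ)/def2-SVP in the gas phase, unless something else is named, and a barrier is counted from the minimum at the reactant end of the path. For the bonds, by bond order is meant the Wiberg bond order in the IAO basis. I put my eye on C8 and C5: at 2% of the stretch of the path in which the bonds change the electronic energy at B3LYP-D3(BJ)/def2-SVP in the gas phase is 4.3 kcal/mol above the minimum at the reactant end of the path, with C8-C1 at 1.56 Å (bond order 0.88), C5-O3 at 1.59 Å (0.81).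

Where does the transition state lie? The transition state comes at 35% of the stretch of the path in which the bonds change. On its position, the blind forecast that the transition state would be central does not hold: the two breaking bonds have made 37% of their change in bond order at the transition state, on average: by that measure (under 40% early, over 60% late) it is early; where it lies on the way, in per cent of the stretch, is another measure.

How high is the barrier? The calculation gives a barrier in electronic energy above the minimum at the reactant end of the path at ωB97M-V/def2-TZVP//B3LYP-D3(BJ)/def2-SVP in the gas phase that comes to 18.7 kcal/mol. The path's own profile has a barrier in electronic energy above the minimum at the reactant end of the path at B3LYP-D3(BJ)/def2-SVP in the gas phase that comes to 13.8 kcal/mol. The blind forecast of 27.0 kcal/mol for the barrier in electronic energy above the minimum at the reactant end of the path at B3LYP-D3(BJ)/def2-SVP in the gas phase was 13.2 kcal/mol too high.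

Now the shape of the profile. The blind forecast that the path would run in one stage holds: the path runs in one stage.

Do the two bonds change together or one after the other? C5-O3 is half changed at 34% of the stretch of the path in which the bonds change, and C8-C1 is half changed at 53% of that stretch. Turning to the sequence, the blind forecast that C5-O3 would change before C8-C1 along the path holds: along the path C5-O3 changes before C8-C1.

I return to C1 and O3: at 72% of the stretch of the path in which the bonds change the electronic energy at B3LYP-D3(BJ)/def2-SVP in the gas phase is 5.2 kcal/mol below the minimum at the reactant end of the path, with C8-C1 at 2.08 Å (bond order 0.24), C5-O3 at 2.25 Å (0.07). At 72% of that stretch the path is not yet at its end: the energy there lies 45.0 kcal/mol above the minimum at the product end of the path. The step carries a -50.2 kcal/mol reaction energy in electronic energy between the minima at the two ends of the path at B3LYP-D3(BJ)/def2-SVP in the gas phase.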